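`C[CH:7]=[N+:6]=[N-:9].C[C:4]#[C:8]C(F)(F)F`

What does one exchanged group on C8 do to the barrier of this ring closure, and at which atoms of the transition state does the exchange show? The structures come first, and the reaction as drawn for the trifluoromethyl member is `C[CH:7]=[N+:6]=[N-:9].C[C:4]#[C:8]C(F)(F)F>>C[C@@H:7]1[N:6]=[N:9][C:4](C)=[C:8]1C(F)(F)F`. The molecule `C[CH:7]=[N+:6]=[N-:9]` is the same in both members. Its partner is `C[C:4]#[C:8]C(F)(F)F` in one member and `C[C:4]#[C:8]CO` in the other. Two bonds form, C7-C8 and N9-C4, and the product holds a ring of five atoms. The triple bond C8-C4 becomes a double bond in that ring, and the double bond C7-N6 becomes a single bond. The exchanged group sits directly on C8, an atom at which a new bond forms. C4, at the other end of the triple bond, carries a methyl group in both members.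

The names of the groups settle nothing yet, and several things have to be known. How large is the effect on the barrier? Which of the two new bonds differs between the members? Where does charge differ?

A word on the energies: here the level is ωB97M-V/def2-TZVP//B3LYP-D3(BJ)/def2-SVP in the gas phase, energies are told in electronic energy and a barrier is measured from the separated molecules, save where something else is named. In the calculation, going from the trifluoromethyl member to the hydroxymethyl member raises the barrier in electronic energy above the separated molecules at ωB97M-V/def2-TZVP//B3LYP-D3(BJ)/def2-SVP in the gas phase by 5.7 kcal/mol, from 9.7 kcal/mol to 15.4 kcal/mol.

That figure alone leaves the transition states unopened. One definition comes in here: bond orders are Wiberg bond orders in the IAO basis and charges are IAO charges, at B3LYP-D3(BJ)/def2-SVP. How far along the path do the two structures stand? The transition state is early in both members.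

The group stands on C8. The bond to ask about now is C7-C8. The calculation finds that the two members are about the same in the C7-C8 distance, the charge on C7 and the charge on N9, all at the transition state.

The other new bond, N9-C4, closes at C4. What is its length in each member? In the optimised structures, N9-C4 at the transition state of the trifluoromethyl member, 2.36 Å, is longer than that bond at the transition state of the hydroxymethyl member, 2.32 Å.

And where does the step end? On the product side, the reaction energy in electronic energy between the separate, relaxed molecules of the two sides at ωB97M-V/def2-TZVP//B3LYP-D3(BJ)/def2-SVP in the gas phase for the hydroxymethyl member, -58.9 kcal/mol, is higher than that for the trifluoromethyl member, -62.4 kcal/mol.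

Now the two carbons of the former triple bond, starting with the one that carries the group. At the saddle point, the charge on C8 at the transition state of the trifluoromethyl member, -0.18 e, is more negative than that at the transition state of the hydroxymethyl member, -0.12 e. Its neighbour has to be checked as well, and there the charge on C4 at the transition state of the trifluoromethyl member, 0.00 e, is more positive than that at the transition state of the hydroxymethyl member, -0.07 e.

Does the charge on C4 go along with the barrier here?

In this pair the lower barrier in electronic energy above the separated molecules at ωB97M-V/def2-TZVP//B3LYP-D3(BJ)/def2-SVP in the gas phase goes with the less negative charge on C4 at the transition state.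

One more check remains, at the level that supplied the geometries. The barrier in electronic energy above the separated molecules at B3LYP-D3(BJ)/def2-SVP in the gas phase for the trifluoromethyl member, 6.1 kcal/mol, is lower than that for the hydroxymethyl member, 12.3 kcal/mol.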